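In `FC(F)(F)/[CH:3]=[CH:8]/[CH+]/[CH:7]=[CH:6]/F>>FC(F)(F)[C@@H:3]1[C@@H:6](F)[CH+:7]C=[CH:8]1`, the trifluoromethyl group stands on C3 and a fluorine atom on C6, and each of these two chain ends also carries one hydrogen. Adjacent to them lie C8 beside C3 and C7 beside C6, which carry hydrogen alone, and between C7 and C8 stands the carbon with the formal positive charge. C6-C3 forms and closes a ring; C6-C7 drops to a single bond, C8-C3 drops to a single bond, and the bond between C8 and the central carbon rises to a double bond. The step drawn here, read from left to right, is a 4 pi electrocyclic ring closure of a pentadienyl cation. How high is the climb to the saddle point of this closure? Which number is meant when its barrier is quoted, and how far do the kind of energy and the level move that number?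

Barriers are counted from the reactant at its lowest located minimum; unless something else is named they are given in electronic energy, in the gas phase, at ωB97M-V/def2-TZVP//B3LYP-D3(BJ)/def2-SVP. For the closure the calculation finds a 12.8 kcal/mol barrier in electronic energy above the reactant at its lowest located minimum at ωB97M-V/def2-TZVP//B3LYP-D3(BJ)/def2-SVP in the gas phase. Zero-point energy comes in next, with a 12.2 kcal/mol barrier in electronic energy with zero-point energy above the reactant at its lowest located minimum at ωB97M-V/def2-TZVP//B3LYP-D3(BJ)/def2-SVP in the gas phase. Enthalpy is the next kind, with an 11.4 kcal/mol barrier in enthalpy above the reactant at its lowest located minimum at ωB97M-V/def2-TZVP//B3LYP-D3(BJ)/def2-SVP in the gas phase. The optimisation level offers a parallel view. Going from electronic energy to enthalpy at B3LYP-D3(BJ)/def2-SVP in the gas phase lowers the barrier, counted from the reactant at its lowest located minimum, by 1.4 kcal/mol. The quantity that enters the rate constant of a step is the difference between the saddle point and the reactant with the thermal contributions at a chosen temperature and standard state included. Free energy then gives a 13.2 kcal/mol barrier in free energy (harmonic, 1 atm) above the reactant at its lowest located minimum at ωB97M-V/def2-TZVP//B3LYP-D3(BJ)/def2-SVP in the gas phase. The treatment of the low modes is the next choice, and it brings a 13.1 kcal/mol barrier in free energy (low modes after Grimme, 1 atm) above the reactant at its lowest located minimum at ωB97M-V/def2-TZVP//B3LYP-D3(BJ)/def2-SVP in the gas phase. The standard state is the remaining choice: the harmonic treatment has a 13.2 kcal/mol barrier in free energy (harmonic, 1 M) above the reactant at its lowest located minimum at ωB97M-V/def2-TZVP//B3LYP-D3(BJ)/def2-SVP in the gas phase, and the low-mode treatment has a 13.1 kcal/mol barrier in free energy (low modes after Grimme, 1 M) above the reactant at its lowest located minimum at ωB97M-V/def2-TZVP//B3LYP-D3(BJ)/def2-SVP in the gas phase.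

How far does the electronic barrier move when the geometries stay and the level changes? With the saddle point and the minima on both sides kept as optimised at B3LYP-D3(BJ)/def2-SVP, the barrier in electronic energy above the reactant at its lowest located minimum in the gas phase comes to 16.2 kcal/mol at B3LYP-D3(BJ)/def2-SVP, 18.0 kcal/mol at B3LYP/6-31G(d), 13.1 kcal/mol at M06-2X/6-31G(d), 14.8 kcal/mol at ωB97X-D/def2-TZVP and 12.8 kcal/mol at ωB97M-V/def2-TZVP. Three of these levels also come with a shift against the level of the optimisation. Taken one at a time, set against B3LYP-D3(BJ)/def2-SVP, B3LYP/6-31G(d)//B3LYP-D3(BJ)/def2-SVP raises the barrier, counted from the reactant at its lowest located minimum, by 1.8 kcal/mol, both in electronic energy in the gas phase. Next, set against B3LYP-D3(BJ)/def2-SVP, M06-2X/6-31G(d)//B3LYP-D3(BJ)/def2-SVP lowers the barrier, counted from the reactant at its lowest located minimum, by 3.1 kcal/mol, both in electronic energy in the gas phase. Finally, set against B3LYP-D3(BJ)/def2-SVP, ωB97X-D/def2-TZVP//B3LYP-D3(BJ)/def2-SVP lowers the barrier, counted from the reactant at its lowest located minimum, by 1.4 kcal/mol, both in electronic energy in the gas phase.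

The path ends at `F[C@H:6]1[CH+:7]C=[CH:8][C@@H:3]1C(F)(F)F`, which holds a five-membered ring. Its positive charge is drawn on C7. The closure has a reaction energy in electronic energy between the minima at the two ends of the path at B3LYP-D3(BJ)/def2-SVP in the gas phase that comes to -6.9 kcal/mol. It also has a reaction energy in electronic energy between the minima at the two ends of the path at ωB97M-V/def2-TZVP//B3LYP-D3(BJ)/def2-SVP in the gas phase that comes to -12.3 kcal/mol.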